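`COC(=O)C[N+:9](=[CH2:6])[O-:8].O=C[CH:4]=[CH2:2]`

Two new bonds have to be made, C6-C4 and O8-C2, and nothing has to be broken outright in `COC(=O)C[N+:9](=[CH2:6])[O-:8].O=C[CH:4]=[CH2:2]>>COC(=O)C[N:9]1[CH2:6][C@H:4](C=O)[CH2:2][O:8]1`. What gives way on the drawing is two double bonds: C6-N9 drops to a single bond, and so does C4-C2. As drawn, from left to right, this step is a 1,3-dipolar cycloaddition of a nitrone to an alkene.

Read the left side as you would on any reaction scheme. The nitrone `[CH2:6]=[N+:9]([O-:8])CC(=O)OC` has a carbon, C6, double bonded to a nitrogen, N9. That nitrogen carries the formal positive charge and is joined to an oxygen, O8, which carries the formal negative charge. The remaining substituent on N9 is a methylene group tied to a methyl ester, and it takes no part in the bond changes as drawn. The other partner, `[CH2:2]=[CH:4]C=O`, is an alkene: C2 is its terminal methylene, and C4 is the carbon that bears the formyl group. The drawing pairs C6 with C4 and O8 with C2, so the formyl group ends up on the ring carbon next to C6.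

The product `COC(=O)C[N:9]1[CH2:6][C@H:4](C=O)[CH2:2][O:8]1` holds a ring of five atoms, running N9, C6, C4, C2, O8 and back to N9. The ester side chain stays on N9, the formyl group stays on C4, and the formal charges on N9 and O8 are gone as drawn.

The transition state in the calculation is endo, with formyl as the reference group, and s-cis, the oxygen of the carbonyl group on C4 lying on the same side of its bond to C4 as the double bond C4-C2.

A word on the numbers: unless something else is named, an energy here is an electronic energy at B3LYP-D3(BJ)/def2-SVP in the gas phase and a barrier is counted from the complex of the two partners. Likewise, by bond order is meant the Wiberg bond order in the IAO basis, by charge the IAO charge. Along the path the bonds change in one stage.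

Where does the transition state lie on that path? The transition state comes at 49% of the stretch of the path in which the bonds change. Look at C6-C4 and O8-C2 there: 49% into the stretch of the path in which the bonds change, the electronic energy at B3LYP-D3(BJ)/def2-SVP in the gas phase stands at 7.6 kcal/mol above the complex of the two partners; C6-C4 is 2.32 Å long (bond order 0.30), O8-C2 is 1.89 Å long (0.49).

How high is the barrier? The calculation has a 7.6 kcal/mol barrier in electronic energy above the complex of the two partners at B3LYP-D3(BJ)/def2-SVP in the gas phase. Beside it stands a 9.1 kcal/mol barrier in electronic energy above the complex of the two partners at ωB97M-V/def2-TZVP//B3LYP-D3(BJ)/def2-SVP in the gas phase.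

How far have the two forming bonds come at the transition state? The two forming bonds have made 39% of their change in bond order at the transition state, on average: by that measure (under 40% early, over 60% late) it is early; where it lies on the way, in per cent of the stretch, is another measure.

Look again at C6-C4 and O8-C2: 96% into the stretch of the path in which the bonds change, the electronic energy at B3LYP-D3(BJ)/def2-SVP in the gas phase stands at 14.7 kcal/mol below the complex of the two partners; C6-C4 is 1.75 Å long (bond order 0.83), O8-C2 is 1.48 Å long (0.91). The point at 96% of that stretch is not the path's end: its energy stands 6.6 kcal/mol above the minimum at the product end of the path. The step shows a -21.3 kcal/mol reaction energy in electronic energy between the minima at the two ends of the path at B3LYP-D3(BJ)/def2-SVP in the gas phase.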